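In `c1ccc([C:7]([CH:8]=[CH2:4])=[N+:1]=[N-:5])cc1>>c1ccc([C:7]2=[CH:8][CH2:4][N:5]=[N:1]2)cc1` one bond has to be made, C4-N5, and none has to be broken outright: C4-C8 and C7-N1 drop to single bonds and C8-C7 rises to a double bond; N1-N5 is drawn as a double bond on both sides. Read atom by atom, the reactant `[CH2:4]=[CH:8][C:7](=[N+:1]=[N-:5])c1ccccc1` is an open chain of five heavy atoms: C4, the terminal methylene carbon; C8, the vinyl carbon with one hydrogen; C7, the diazo carbon, which also bears the phenyl ring; N1, the inner nitrogen; and N5, the terminal nitrogen. As drawn, N1 bears a formal positive charge and N5 a formal negative charge, and C4 and C8 share the chain's one carbon-carbon double bond. The two ends of this chain are C4 and N5, so joining them closes a ring. The product `[CH:8]1=[C:7](c2ccccc2)[N:1]=[N:5][CH2:4]1` has that ring: five-membered, with three carbons and two adjacent nitrogens. C7 carries the phenyl ring on both sides of the arrow, and in the product it stands between N1 and C8 in the ring. C4 begins as the end of a double bond with two hydrogens and becomes a ring methylene with the same two hydrogens; C8 keeps its single hydrogen, and C7 has none. No hydrogen changes its atom. The two nitrogens stay joined from start to finish, and in the product neither bears a formal charge. Every drawn change therefore lies within the five atoms of the chain; the six carbons of the phenyl ring are the same on both sides. How high is the saddle point between the open chain and the ring?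

Energies are electronic, at B3LYP-D3(BJ)/def2-SVP; the barrier is counted from the minimum at the reactant end of the path; each number in a solvent rests on single points at the gas-phase geometries and is set against the gas phase; 0.5 kcal/mol or less counts as about the same. For closing this ring the calculation finds a barrier of 23.7 kcal/mol in the gas phase. That saddle point lies between the open chain with its terminal N5 and the ring in which N5 is bonded to C4. With the conductor-like model, acetonitrile lowers the barrier by 0.5 kcal/mol; toluene lowers it by 0.2 kcal/mol: both count as about the same as in the gas phase. With SMD, acetonitrile lowers the barrier by 1.1 kcal/mol; toluene lowers it by 0.7 kcal/mol. The two continuum models part most for acetonitrile: SMD gives a barrier 0.6 kcal/mol lower than the conductor-like model. In the ring as drawn, C4 is the one carbon with two hydrogens. The charges are IAO charges. The labelled atoms are the five atoms of the chain, C4, C8, C7, N1 and N5, and the bonds that change at them are C4-N5, which forms, C4-C8 and C7-N1, which drop to single bonds, C8-C7, which rises to a double bond, and N1-N5, which is drawn double on both sides and changes only in its computed order. At the transition state the labelled atoms bear 0.25 e less charge, signs aside, than at the reactant end of the path. Take 100 steps computed alike whose labelled atoms bear over 0.10 e less charge, signs aside, at the transition state: acetonitrile in the conductor-like model lowers the barrier in 31 of them, leaves it about the same in 35 and raises it in 34; this step is among the 35 with about the same barrier; in SMD acetonitrile lowers this step's barrier.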